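Look with me at what sits on the reacting atoms in this step: `COC(=O)[N-:1][N+:7](C)=[CH2:4].C[C:6]#[C:2]c1ccoc1>>COC(=O)[N:1]1[N:7](C)[CH2:4][C:2](c2ccoc2)=[C:6]1C`. On the left, N1 carries the negative charge and the ester group. Its neighbour N7 carries the positive charge and a methyl group, and C4 is a bare methylene end. On the alkyne, C2 carries the furan ring and C6 carries a methyl group. Which bonds have to change? C4-C2 forms and N1-C6 forms. C4-N7 drops to a single bond. C2-C6, a triple bond on the left, stands as a double bond on the right. The product is a five-membered ring holding two adjacent nitrogens.

As drawn, from left to right, this step is a 1,3-dipolar cycloaddition of an azomethine imine to an alkyne.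

What would the structures lead you to expect? The forecaster reasoned that the ester group on N1 would spread the negative charge and raise the barrier. It reasoned that the methyl group on C6 would resist the approach at the new bond. The furan ring was thought to polarise the alkyne and to keep the barrier from climbing further. And the energy of the whole step? The forecaster argued that two new single bonds would replace one pi bond of the alkyne. It expected the charge separation of the dipole to be quenched. It also expected the loss of the dipole's own delocalization to trim the energy released.

Any number needs a footing: the level is ωB97M-V/def2-TZVP//B3LYP-D3(BJ)/def2-SVP in the gas phase, the energies are given in electronic energy and a barrier is counted from the separated molecules, unless something else is named. So how high is the pass? The calculation finds a barrier that comes to 8.3 kcal/mol above the separated molecules, in electronic energy at ωB97M-V/def2-TZVP//B3LYP-D3(BJ)/def2-SVP in the gas phase. The blind forecast of 22.0 kcal/mol for the barrier in electronic energy above the separated molecules at ωB97M-V/def2-TZVP//B3LYP-D3(BJ)/def2-SVP in the gas phase came out 13.7 kcal/mol too high.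

Now keep the saddle point and change the kind of energy. The first stop is a barrier that comes to 9.5 kcal/mol above the separated molecules, in electronic energy with zero-point energy at ωB97M-V/def2-TZVP//B3LYP-D3(BJ)/def2-SVP in the gas phase. What is the enthalpy of activation? It is the heat content of the saddle point minus that of the separated molecules, with vibrational and thermal motion counted in. For this step you read a barrier that comes to 9.0 kcal/mol above the separated molecules, in enthalpy at ωB97M-V/def2-TZVP//B3LYP-D3(BJ)/def2-SVP in the gas phase. And free energy? The same saddle point carries a barrier that comes to 23.6 kcal/mol above the separated molecules, in free energy (harmonic, 1 atm) at ωB97M-V/def2-TZVP//B3LYP-D3(BJ)/def2-SVP in the gas phase. Treat the low modes differently and you reach a barrier that comes to 23.8 kcal/mol above the separated molecules, in free energy (low modes after Grimme, 1 atm) at ωB97M-V/def2-TZVP//B3LYP-D3(BJ)/def2-SVP in the gas phase. One more switch, the standard state, brings a barrier that comes to 21.7 kcal/mol above the separated molecules, in free energy (harmonic, 1 M) at ωB97M-V/def2-TZVP//B3LYP-D3(BJ)/def2-SVP in the gas phase. Its counterpart with the low modes is a barrier that comes to 21.9 kcal/mol above the separated molecules, in free energy (low modes after Grimme, 1 M) at ωB97M-V/def2-TZVP//B3LYP-D3(BJ)/def2-SVP in the gas phase.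

Next, hold the structures and change the method. Keeping the structures of the saddle point and of the minima on both sides as B3LYP-D3(BJ)/def2-SVP gave them, the barrier in electronic energy above the separated molecules in the gas phase is 3.6 kcal/mol at B3LYP-D3(BJ)/def2-SVP, 8.1 kcal/mol at B3LYP-D3(BJ)/def2-TZVP, 6.4 kcal/mol at M06-2X/6-31G(d), 6.6 kcal/mol at PBE0-D3(BJ)/def2-TZVP and 8.3 kcal/mol at ωB97M-V/def2-TZVP. How far does each sit from the geometry's own level? With B3LYP-D3(BJ)/def2-SVP as the reference, B3LYP-D3(BJ)/def2-TZVP//B3LYP-D3(BJ)/def2-SVP gives a barrier, counted from the separated molecules, that is 4.5 kcal/mol higher, in electronic energy in the gas phase. On the same footing, with B3LYP-D3(BJ)/def2-SVP as the reference, M06-2X/6-31G(d)//B3LYP-D3(BJ)/def2-SVP gives a barrier, counted from the separated molecules, that is 2.8 kcal/mol higher, in electronic energy in the gas phase. Likewise, with B3LYP-D3(BJ)/def2-SVP as the reference, PBE0-D3(BJ)/def2-TZVP//B3LYP-D3(BJ)/def2-SVP gives a barrier, counted from the separated molecules, that is 3.0 kcal/mol higher, in electronic energy in the gas phase.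

Where does the step lead? The path has a -56.6 kcal/mol reaction energy between the minima at the two ends of the path, in electronic energy at ωB97M-V/def2-TZVP//B3LYP-D3(BJ)/def2-SVP in the gas phase. The same path shows a -55.6 kcal/mol reaction energy between the minima at the two ends of the path, in electronic energy at B3LYP-D3(BJ)/def2-SVP in the gas phase. The free molecules give a -65.7 kcal/mol reaction energy between the separate, relaxed molecules of the two sides, in electronic energy at ωB97M-V/def2-TZVP//B3LYP-D3(BJ)/def2-SVP in the gas phase. The blind forecast of -52.0 kcal/mol for the reaction energy in electronic energy between the separate, relaxed molecules of the two sides at ωB97M-V/def2-TZVP//B3LYP-D3(BJ)/def2-SVP in the gas phase came out 13.7 kcal/mol too high.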